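All the forecaster had in hand was the structures, the bonds that change, the level and the medium; it had no number from the calculation. The reaction as drawn is `c1ccc(CC[C:8]#[CH:2])cc1.C[BH:3]C>>C[B:3](C)[C:8](CCc1ccccc1)=[CH2:2]`. As drawn, from left to right, this step is a hydroboration of an alkyne by a free monomeric borane, boron and hydrogen adding to one side over four centres. Partner A is `[CH:2]#[C:8]CCc1ccccc1`, which bears C2 and C8, and partner B is `C[BH:3]C`, which bears B3 and H3. On the drawing, C8 is the inner carbon of the triple bond, carrying the two-carbon chain that runs to the phenyl ring, and C2 is the end carbon with its one hydrogen. In the product, boron sits on C8 with its two methyl groups, and the former H3 sits on C2. C8-B3 and C2-H3 are the new bonds, and B3-H3 breaks.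

The forecaster reasoned that boron on the inner carbon would be the less favoured placement. It reasoned that the two methyl groups on boron would press against the carbon bearing the chain. It concluded that both points would push the barrier up. It expected a small borane to keep the barrier in check. It also expected the cost of bringing two molecules together to count in the free energy. The forecaster expected the boron-carbon contact to run ahead of the hydrogen transfer. It pictured C8-B3 as already short and close to its final length at the transition state. It pictured C2-H3 as still long there. It expected an early transition state overall, closer to the separated molecules than to the product.

Now for what the calculation has to say. Barriers are counted from the separated molecules; unless something else is named they are given in free energy (harmonic, 1 M), in the gas phase, at PBE0-D3(BJ)/def2-TZVP//B3LYP-D3(BJ)/def2-SVP. For the climb to the saddle point, the barrier in free energy (harmonic, 1 M) above the separated molecules in the gas phase, always with the saddle point and the minima on both sides as optimised at B3LYP-D3(BJ)/def2-SVP, comes to 12.0 kcal/mol at B3LYP-D3(BJ)/def2-SVP, 5.8 kcal/mol at PBE0-D3(BJ)/def2-SVP, 13.3 kcal/mol at ωB97M-V/def2-TZVP, 13.6 kcal/mol at ωB97X-D/6-311+G(d,p) and 9.0 kcal/mol at PBE0-D3(BJ)/def2-TZVP. The blind forecast of 14.0 kcal/mol for the barrier in free energy (harmonic, 1 M) above the separated molecules at PBE0-D3(BJ)/def2-TZVP//B3LYP-D3(BJ)/def2-SVP in the gas phase lies 5.0 kcal/mol over the calculated value. The step as a whole comes out as a reaction energy of -38.7 kcal/mol in free energy (harmonic, 1 M) between the separate, relaxed molecules of the two sides at PBE0-D3(BJ)/def2-TZVP//B3LYP-D3(BJ)/def2-SVP in the gas phase.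

To reach the saddle point, each partner has to change shape. The electronic distortion energy of partner A at B3LYP-D3(BJ)/def2-SVP in the gas phase, 6.5 kcal/mol, is smaller than that of partner B, 19.4 kcal/mol. Set against that cost stands an electronic interaction energy of -25.9 kcal/mol between the two distorted partners at the transition state at B3LYP-D3(BJ)/def2-SVP in the gas phase. On the orbital side of things, the gap from the HOMO of partner A to the LUMO of partner B at B3LYP-D3(BJ)/def2-SVP, 6.0 eV, is smaller than the gap from the HOMO of partner B to the LUMO of partner A at B3LYP-D3(BJ)/def2-SVP, 8.1 eV.

Next come the bonds themselves, starting with the one between carbon and boron. The path ends with a C8-B3 distance of 1.58 Å at the product end of the path, and the saddle point has a C8-B3 distance of 1.78 Å at the transition state. The forecast of 1.75 Å for C8-B3 is 0.03 Å shorter than the calculated value and counts as a hit. The hydrogen's new bond to carbon is the other forming bond. In the computed path it comes to a C2-H3 distance of 1.09 Å at the product end of the path, set beside a C2-H3 distance of 1.84 Å at the transition state. The forecast of 1.55 Å for C2-H3 is 0.29 Å shorter than the calculated value. The bond that breaks starts from a B3-H3 distance of 1.21 Å at the reactant end of the path and stands at a B3-H3 distance of 1.25 Å at the transition state.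

Lengths are one way of reading a saddle point, and electron counts are another. The bond orders are of Wiberg's kind, in the IAO basis and the charges are IAO charges, at B3LYP-D3(BJ)/def2-SVP. In those terms the saddle point has a C8-B3 bond order of 0.53 at the transition state, a C2-H3 bond order of 0.13 and a B3-H3 bond order of 0.76. Between the partners, partner A has given up 0.24 e of charge at the transition state, and partner B has taken up 0.24 e of charge at the transition state. The path runs in one stage, with a synchronicity of 0.62 at the transition state.

How far has each bond come on its way? C8-B3 has made 49% of its change in bond order at the transition state, and C2-H3 has made 13% of its change in bond order. B3-H3 has made 21% of its change in bond order. On average the three forming and breaking bonds stand at 28% of their change in bond order. The blind forecast that the transition state would be early holds: the transition state is early.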